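In `C[CH2:7][N:4](O)[CH:6]=[O:5]`, N4 carries three groups: an ethyl group through its methylene carbon C7, a hydroxyl group and the formyl carbon C6. C6 bears one hydrogen and a double bond to O5, and the molecule is a formamide with a hydroxyl group on its nitrogen. The step leads to its isomer `C[CH2:7][O:5]/[CH:6]=[N:4]/O`. The steps of one class all share one pattern of changing bonds between the same elements; in this step a carbon-oxygen bond forms, a carbon-nitrogen bond breaks, a carbon-nitrogen single bond becomes a double bond and a carbon-oxygen double bond becomes a single bond; the members are steps that start from one molecule, taken from two public data sets and computed anew. For the class it counts which bonds change and which of them share an atom, nothing else in the molecule; no member has more than 10 non-hydrogen atoms. The migrating carbon is C7, a methylene carbon that bears a methyl group and two hydrogens. It starts on N4, and its new partner O5 is bonded to C6, the neighbour of N4, so the ethyl group shifts between the two ends of the nitrogen-carbon-oxygen unit of the amide. C7-N4 breaks and C7-O5 forms. Within that unit, N4-C6 rises to a double bond and C6-O5 drops to a single bond. At the saddle point, C7, N4, C6 and O5 form a ring of four atoms. New in the product are the ether link from C7 to O5 and the double bond between C6 and N4: C6 now bears the ethoxy oxygen O5 and one hydrogen, and N4 bears the hydroxyl group. Gas phase, electronic energies, barriers from the minimum at the reactant end of the path; the geometries come from B3LYP-D3(BJ)/def2-SVP. The barrier of this step: 74.8 kcal/mol at M06-2X/def2-TZVP; 71.3 kcal/mol at ωB97M-V/def2-TZVP; the move, -3.5 kcal/mol. Its class, 122 steps computed alike, has a median of -2.3 kcal/mol for that change, with eight of ten from -3.6 kcal/mol to -1.6 kcal/mol: this step lies inside that span. What to allow for on a next step of this class computed alike: 1.3 kcal/mol around the barrier at M06-2X/def2-TZVP with the class's median added, as in eight of ten or more of these steps. On this step itself the barrier at M06-2X/def2-TZVP lies 3.5 kcal/mol from the one at ωB97M-V/def2-TZVP; the median added brings it to 72.5 kcal/mol, 1.2 kcal/mol away: within the allowance. This step belongs to the 122 steps counted.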